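`[C-:9]#[O+:4].N/C=[CH:3]/[NH:2]O`

Which bonds have to be made and which broken among C3, N2 and C9? Read them off the labels in this reaction: `[C-:9]#[O+:4].N/C=[CH:3]/[NH:2]O>>N/C=[CH:3]/[C:9](=[O:4])[NH:2]O`. The class of this step gathers steps that start from two molecules, drawn from a public data set and recomputed at one level, in each of which, as here, a carbon-carbon bond forms, a carbon-nitrogen bond forms, a carbon-nitrogen bond breaks and a carbon-oxygen triple bond becomes a double bond. In the steps of one class the same bonds change and the same ones share an atom; the members have at most 10 non-hydrogen atoms.

Now look at what you have been given. You have two molecules. One is carbon monoxide, with C9 triple-bonded to O4, a formal negative charge on C9 and a formal positive charge on O4. The other is a chain of two carbons joined by a double bond. One of these carbons carries an amino group and a hydrogen. What does the other one, C3, carry? It carries a hydrogen and N2. And what sits on N2? A hydrogen and a hydroxyl group, whose oxygen is joined directly to N2.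

So what must change? C9-C3 forms. N2-C9 forms. N2-C3 breaks. C9-O4 drops to a double bond. Where do the reacting atoms meet? At the saddle point C3, N2 and C9 form a ring of three atoms, and O4 lies outside it.

What is new in the product? C9 now bears C3, N2 and a doubly bonded O4, and the formal charges are gone. C3 now bears C9 in the place of N2, and N2 now bears C9 in the place of C3.

Both barriers count from the separated molecules, at B3LYP-D3(BJ)/def2-SVP, with geometries and harmonic frequencies of that level, as ideal gases at 298.15 K and 1 atm each; in this class two molecules meet at the saddle point. Three terms lead from the electronic barrier to the free energy of activation: zero-point energy, thermal enthalpy, and minus the temperature times the entropy, each as a change. +10.6 kcal/mol: that is the correction of this step, whose barrier is 63.5 kcal/mol in electronic energy and 74.1 kcal/mol in free energy. The entropy term alone comes to +11.6 kcal/mol: at the saddle point two molecules move as one unit, and free motion has turned into vibration. In the 66 steps counted for this class the median correction is +10.5 kcal/mol, four in five from +9.5 kcal/mol to +11.4 kcal/mol; this step's correction lies inside that range. A margin of 1.0 kcal/mol around the electronic barrier plus 10.5 kcal/mol took in at least four in five of these steps: keep it for a further step. Tried on this step: 63.5 kcal/mol and 10.5 kcal/mol add up to 74.0 kcal/mol; the calculation gives 74.1 kcal/mol: 0.1 kcal/mol off, inside the margin. With the geometries unchanged, a better level, ωB97M-V/def2-TZVP, gives this step an electronic barrier of 76.0 kcal/mol.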